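`[Ru:3]<-1([Cl:5])(<-[C]2N(c3c(C)cc(cc3C)C)C=CN2c2c(C)cc(C)cc2C)(<-[CH2:2]=[CH:6]1CCSc1c2cnn(Cc3ccc(Cl)cc3)c2ncn1)([Cl:4])=[CH:1]C`

What stays the same on both sides of this step is the long side chain on C6, a thioether ending in a pyrazolopyrimidine with a chlorobenzyl group on the pyrazole nitrogen. The mesityl groups also stay on their carbene, and the chlorides stay on the metal. Here is the step we are looking at: `[Ru:3]<-1([Cl:5])(<-[C]2N(c3c(C)cc(cc3C)C)C=CN2c2c(C)cc(C)cc2C)(<-[CH2:2]=[CH:6]1CCSc1c2cnn(Cc3ccc(Cl)cc3)c2ncn1)([Cl:4])=[CH:1]C>>[Ru:3]1(<-[C]2N(C=CN2c2c(C)cc(cc2C)C)c2c(C)cc(C)cc2C)([Cl:5])([Cl:4])[C@H:1]([CH2:2][C@@H:6]1CCSc1c2cnn(c2ncn1)Cc1ccc(Cl)cc1)C`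

At the start Ru3 carries a dimesityl imidazolylidene carbene and two chloride ligands, and it also holds an ethylidene through C1 and a terminal alkene through C2 and C6. What happens here is a cycloaddition of a bound alkene to a ruthenium-carbon double bond. In the drawing C1-C2 forms; the side-on hold of the alkene gives way to a bond from C6 to Ru3. The ring that forms holds Ru3, C1, C2 and C6, with the methyl still on C1 and the side chain still on C6. A neural network potential named OrbMol v2 provided coordinates and energies; OrbMol v2 aims to copy ωB97M-V/def2-TZVPD, and a small network taught at this level on like steps corrected both geometries and energies. Note one detail of the product as you read it: the drawing omits it, but at the end C2 is in contact with Ru3.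

The forecaster was given the structures, the type of step, the method and a remark on the start, but no number. The forecaster judged that the strongly donating carbene pushed density into the metal, supported the new bond to C6 and primed the alkene to react, and that an alkene already in place added no cost for losing a ligand. It reasoned that the new bond formed at the open methylene end, C2, while C1 carried only a methyl, which pointed to an early to middling saddle and a modest barrier. It expected the groups on C1 and C6, flanking the metal near the mesityl rings and chlorides, to raise the barrier slightly and erode the stability of the product. It judged the thioether chain too remote to alter the core, apart from some weak dispersion contacts. It reasoned that trading a carbon-carbon pi bond and a metal-carbon double bond for sigma bonds was roughly balanced by ring strain, and it expected a mildly downhill step. It also expected the forming C1-C2 distance to be the usual one for such ring closures.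

Now for the calculation. All three points were computed with paired spins, as a singlet. Zero-point energy is left out of the electronic energies. The scale is gas-phase electronic energy, from the starting form. The ring formation takes a climb of 1.9 kcal/mol to the saddle point. The barrier is that of one starting conformer. The second minimum sits 5.2 kcal/mol below the first. One barrier of the step, forward or back, is near the method's error.

Start the geometry with the new carbon-carbon bond. C1-C2 moves from 2.13 Å at the top to 1.58 Å at the finish. Next come the contacts to the metal. At the top Ru3-C6 is 2.13 Å, at the finish 1.94 Å. Ru3-C2 moves from 2.28 Å at the top to 2.20 Å at the finish. At the top Ru3-C1 measures 1.84 Å; it is 1.81 Å at the outset and 1.96 Å at the finish. The old alkene bond tells its own part of the story. C6-C2 moves from 1.36 Å through 1.41 Å at the top to 1.59 Å. The chlorides complete the picture around the metal. At the outset the angle Cl4-Ru3-Cl5 is 174°, at the top 176°, at the finish 179°. Only this step of the cycle was calculated.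

Here is how the forecast came out. The guess for the barrier, 8.0 kcal/mol, proved 6.1 kcal/mol too high. For end minus start the guess stood at -3.0 kcal/mol, 2.2 kcal/mol too high. For C1-C2 in the transition state the guess came to 2.15 Å, 0.02 Å too long.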